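State which bonds change in the step `c1(c(cc(N([C:8](=[O:4])[O:9][C:6]([CH3:1])(C)C)[C@@H](c2c(F)cc(cc2)F)CC=C)c(c1)F)F)F>>[OH:4][C:8](N(c1cc(F)c(F)cc1F)[C@@H](c1ccc(cc1F)F)CC=C)=[O:9].[CH2:1]=[C:6](C)C`, describe its transition state and give its barrier.

O4-H1 forms, while C1-H1 and O9-C6 break. In the reactant H1 sits on C1; in the product it sits on O4. As drawn, the step is a loss of isobutene from a tert-butyl carbamate. The drawing shows more: C8-O4 becomes a single bond, C8-O9 becomes double, and C6-C1 rises to a double bond in the alkene product.

Next come the neighbours of the reacting atoms. C8 is the carbonyl carbon, bonded to O4, to O9 and to the nitrogen. O9 carries C6, the quaternary carbon of the tert-butyl group, and C1 is one of the three methyl carbons on C6. The nitrogen also bears a trifluorophenyl ring and a stereocentre with an allyl group and a difluorophenyl ring. The reacting atoms form one chain, running O4, C8, O9, C6, C1 and H1.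

These questions are open. How long are the changing bonds at the saddle point? How far has each one changed there? How high does the barrier lie, and where does the step finish?

The saddle point shows O4-H1 of length 1.38 Å and O9-C6 at 2.19 Å and C1-H1 at 1.26 Å at the transition state. The reactant has an O9-C6 distance of 1.47 Å at the reactant end of the path and C1-H1 at 1.09 Å in the path's first minimum. The product has O4-H1 at 0.98 Å at the path's product end.

In what comes next, GFN2-xTB supplied the bond orders, of Wiberg's kind. The two bonds to H1 carry O4-H1 with a bond order of 0.29 at the saddle and C1-H1 with a bond order of 0.53. The breaking carbon-oxygen bond has O9-C6 with a bond order of 0.19. In the carbonyl unit the calculation shows C8-O4 with a bond order of 1.33 and C8-O9 with a bond order of 1.45. The pair of carbons of the alkene has C6-C1 with a bond order of 1.37.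

Behind the structures and energies stands OrbMol v2 (a neural network potential). The potential aims to copy ωB97M-V/def2-TZVPD. A small network taught on like steps at the potential's target DFT level adjusted the electronic energies and left the geometries unchanged. For the energies, barriers count from the reactant-side minimum, in gas-phase electronic energy. The step comes out with a barrier of 42.0 kcal/mol. On the product side stands a reaction energy that comes to 13.1 kcal/mol from start to end of the path, where the products stay together as one complex. The barrier rests on one starting conformer. Electronic energies include no zero-point energy, while a hydrogen moves in this step.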